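When `FC(F)(F)[C:3]#[N+:4][O-:6]` meets `O=[N+]([O-])/[CH:7]=[CH:8]/C1CC1`, does it make any difference to the barrier which alkene carbon ends up on C3?

I start with the atoms. One partner has a triple bond between C3 and N4. C3 carries the trifluoromethyl group. N4 bears the positive charge and O6, bonded to N4, the negative one. The other partner has a double bond between C7 and C8. C7 carries the nitro group. C8 carries the cyclopropyl ring. C3 and O6 are the two ends that must reach the alkene, so a ring of five atoms closes: C3, N4, O6 and the two alkene carbons.

The ends can pair in two ways. I write both down. On the nitro-bearing carbon at carbon path, C3-C7 forms and O6-C8 forms. That is `FC(F)(F)[C:3]#[N+:4][O-:6].O=[N+]([O-])/[CH:7]=[CH:8]/C1CC1>>O=[N+]([O-])[C@@H:7]1[C:3](C(F)(F)F)=[N:4][O:6][C@H:8]1C1CC1`. The nitro group ends up on the ring carbon bonded to C3, and the cyclopropyl ring on the ring carbon bonded to O6. On the nitro-bearing carbon at oxygen path, C3-C8 forms and O6-C7 forms. That is `FC(F)(F)[C:3]#[N+:4][O-:6].O=[N+]([O-])/[CH:7]=[CH:8]/C1CC1>>O=[N+]([O-])[C@H:7]1[O:6][N:4]=[C:3](C(F)(F)F)[C@@H:8]1C1CC1`. Now the nitro group sits on the ring carbon bonded to O6, and the cyclopropyl ring on the ring carbon bonded to C3. In both, C7-C8 drops to a single bond and C3-N4 drops to a double bond.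

My questions are now set. How far have the two new bonds come at each transition state? What barrier does each path have? And what, if anything, sets the two transition states apart? For the bonds I need a yardstick. The bond orders are of Wiberg's kind, in the IAO basis, at B3LYP-D3(BJ)/def2-SVP.

I take the nitro-bearing carbon at carbon path. Its reacting atoms form a ring of five atoms at the transition state. The saddle point shows 2.17 Å for C3-C7 and 2.40 Å for O6-C8 at the transition state of the nitro-bearing carbon at carbon path. In bond orders, on average the two forming bonds stand at 26% of their change in bond order.

Now the nitro-bearing carbon at oxygen path. Its reacting atoms again form a ring of five atoms at the transition state. This saddle point has 2.13 Å for C3-C8 and 2.37 Å for O6-C7 at the transition state of the nitro-bearing carbon at oxygen path. In bond orders, on average the two forming bonds stand at 27% of their change in bond order.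

Both geometries are in hand. I turn to energy. Both paths start from the same two molecules. Unless something else is named, an energy here is an electronic energy at ωB97M-V/def2-TZVP on geometries from B3LYP-D3(BJ)/def2-SVP in the gas phase, and a barrier is counted from the separated molecules. Side by side, the barrier in electronic energy above the separated molecules at ωB97M-V/def2-TZVP//B3LYP-D3(BJ)/def2-SVP in the gas phase on the nitro-bearing carbon at oxygen path, 13.0 kcal/mol, and that on the nitro-bearing carbon at carbon path, 12.4 kcal/mol, are about the same. As a gap, the barrier in electronic energy above the separated molecules at ωB97M-V/def2-TZVP//B3LYP-D3(BJ)/def2-SVP in the gas phase of the nitro-bearing carbon at carbon path and that of the nitro-bearing carbon at oxygen path lie 0.6 kcal/mol apart, which counts as about the same. I commit to the verdict here: the nitro-bearing carbon at carbon path and the nitro-bearing carbon at oxygen path lie too close to name a winner.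

Now the transition states themselves. How far have the forming bonds come on one path beside the other? The mean share of their change in bond order that the two forming bonds have made at the transition state of the nitro-bearing carbon at oxygen path, 27%, and that at the transition state of the nitro-bearing carbon at carbon path, 26%, are about the same. Where does each transition state stand on its path? The transition state is early in both paths. How evenly do the two forming bonds move? Here the synchronicity at the transition state of the nitro-bearing carbon at oxygen path, 0.75, is smaller than that at the transition state of the nitro-bearing carbon at carbon path, 0.85.

Then the products. The reaction energy in electronic energy between the separate, relaxed molecules of the two sides at ωB97M-V/def2-TZVP//B3LYP-D3(BJ)/def2-SVP in the gas phase on the nitro-bearing carbon at oxygen path, -53.2 kcal/mol, is lower than that on the nitro-bearing carbon at carbon path, -50.8 kcal/mol.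

I look at the barriers once more, from the calculation behind the geometries. The barrier in electronic energy above the separated molecules at B3LYP-D3(BJ)/def2-SVP in the gas phase on the nitro-bearing carbon at oxygen path, 7.8 kcal/mol, and that on the nitro-bearing carbon at carbon path, 7.3 kcal/mol, are about the same.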